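Let us start with what is drawn on the board. The diene `[CH2:4]=[CH:3]/[CH:9]=[CH:1]/N(C)C` carries a dimethylamino group on C1, and its other end, C4, is a plain methylene. The second molecule, `[CH2:2]=[CH:6]C=O`, has a formyl group on C6, while C2 is its unsubstituted methylene end. In the product `CN(C)[C@@H:1]1[CH:9]=[CH:3][CH2:4][C@@H:6](C=O)[CH2:2]1` a ring of six atoms has closed. C4-C6 forms and C1-C2 forms, C4-C3, C9-C1 and C6-C2 each drop to a single bond, and C3-C9 rises to a double bond. So the amino-bearing carbon is joined to the bare end of the enal, and the formyl-bearing carbon to the bare end of the diene.

What would one expect from that alone? The forecaster reasoned that the amino group pushes electron density along the chain toward C4 and that the formyl group makes C2 the electrophilic end. It reasoned that this way of joining the ends is the mismatched one and should give up polar acceleration. The forecaster thought the barrier should still stay low, since the two substituents would narrow the frontier gap. For the reaction energy it expected a strongly negative value from two pi bonds turned into two sigma bonds, reduced because the conjugation of both partners would be lost.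

Now we need a convention: what follows is electronic energy at ωB97M-V/def2-TZVP on geometries from B3LYP-D3(BJ)/def2-SVP in the gas phase wherever nothing else is named, with each barrier counted from the separated molecules. For the saddle point, a ring of six reacting atoms in the exo arrangement, with the formyl group s-cis to the C6-C2 double bond, the calculation gives a barrier of 18.7 kcal/mol in electronic energy above the separated molecules at ωB97M-V/def2-TZVP//B3LYP-D3(BJ)/def2-SVP in the gas phase. On the height of that climb, the blind forecast of 14.0 kcal/mol for the barrier in electronic energy above the separated molecules at ωB97M-V/def2-TZVP//B3LYP-D3(BJ)/def2-SVP in the gas phase was 4.7 kcal/mol too low. Across the whole step we have a -37.4 kcal/mol reaction energy in electronic energy between the separate, relaxed molecules of the two sides at ωB97M-V/def2-TZVP//B3LYP-D3(BJ)/def2-SVP in the gas phase. The blind forecast of -36.0 kcal/mol for the reaction energy in electronic energy between the separate, relaxed molecules of the two sides at ωB97M-V/def2-TZVP//B3LYP-D3(BJ)/def2-SVP in the gas phase was 1.4 kcal/mol too high, which counts as a hit.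

We walk next through the kinds of energy. With the vibrational ground level included we get a barrier of 21.0 kcal/mol in electronic energy with zero-point energy above the separated molecules at ωB97M-V/def2-TZVP//B3LYP-D3(BJ)/def2-SVP in the gas phase. The enthalpy of activation is the enthalpy of the saddle point minus that of the starting molecules, thermal terms included. Here it comes out as a barrier of 19.9 kcal/mol in enthalpy above the separated molecules at ωB97M-V/def2-TZVP//B3LYP-D3(BJ)/def2-SVP in the gas phase. The next kind is a barrier of 34.2 kcal/mol in free energy (harmonic, 1 atm) above the separated molecules at ωB97M-V/def2-TZVP//B3LYP-D3(BJ)/def2-SVP in the gas phase. Treating the low modes differently, we find a barrier of 34.7 kcal/mol in free energy (low modes after Grimme, 1 atm) above the separated molecules at ωB97M-V/def2-TZVP//B3LYP-D3(BJ)/def2-SVP in the gas phase. At the other standard state the same treatment yields a barrier of 32.8 kcal/mol in free energy (low modes after Grimme, 1 M) above the separated molecules at ωB97M-V/def2-TZVP//B3LYP-D3(BJ)/def2-SVP in the gas phase.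

Then the level of theory: with the saddle point and the minima on both sides kept as optimised at B3LYP-D3(BJ)/def2-SVP, the barrier in electronic energy above the separated molecules in the gas phase comes to 12.6 kcal/mol at B3LYP-D3(BJ)/def2-SVP, 17.0 kcal/mol at B3LYP-D3(BJ)/def2-TZVP, 13.1 kcal/mol at PBE0-D3(BJ)/def2-TZVP, 18.4 kcal/mol at ωB97X-D/6-311+G(d,p) and 18.7 kcal/mol at ωB97M-V/def2-TZVP. Against the geometry's own level, set against B3LYP-D3(BJ)/def2-SVP, B3LYP-D3(BJ)/def2-TZVP//B3LYP-D3(BJ)/def2-SVP raises the barrier, counted from the separated molecules, by 4.4 kcal/mol, both in electronic energy in the gas phase. Likewise, set against B3LYP-D3(BJ)/def2-SVP, PBE0-D3(BJ)/def2-TZVP//B3LYP-D3(BJ)/def2-SVP moves the barrier, counted from the separated molecules, by 0.5 kcal/mol, which counts as about the same, both in electronic energy in the gas phase. For the third, set against B3LYP-D3(BJ)/def2-SVP, ωB97X-D/6-311+G(d,p)//B3LYP-D3(BJ)/def2-SVP raises the barrier, counted from the separated molecules, by 5.8 kcal/mol, both in electronic energy in the gas phase.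

The media come at the end. For toluene, going from the gas phase to the SMD (solvation model based on density) continuum model of toluene at B3LYP-D3(BJ)/def2-SVP, in electronic energy, raises the barrier, counted from the separated molecules, by 1.6 kcal/mol. For acetonitrile, going from the gas phase to the SMD (solvation model based on density) continuum model of acetonitrile at B3LYP-D3(BJ)/def2-SVP, in electronic energy, raises the barrier, counted from the separated molecules, by 2.6 kcal/mol.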